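The frontier orbitals of two molecules open this walk: partner A is `[CH:2]#[C:3]C`, which bears C2 and C3, and partner B is `N#CCO[BH:9]OCC#N`, which bears H9 and B9. Unless the sentence names something else, read every energy as free energy (harmonic, 1 atm) at ωB97M-V/def2-TZVP on geometries from B3LYP-D3(BJ)/def2-SVP in the gas phase and every barrier as measured from the separated molecules. The calculation places the HOMO of partner A at -7.3 eV at B3LYP-D3(BJ)/def2-SVP and the LUMO of partner A at 1.3 eV at B3LYP-D3(BJ)/def2-SVP. Opposite these stand the HOMO of partner B at -9.3 eV at B3LYP-D3(BJ)/def2-SVP and the LUMO of partner B at -0.4 eV at B3LYP-D3(BJ)/def2-SVP.

Which pairing of a filled with an empty orbital lies closer? The gap from the HOMO of partner A to the LUMO of partner B at B3LYP-D3(BJ)/def2-SVP, 6.9 eV, is smaller than the gap from the HOMO of partner B to the LUMO of partner A at B3LYP-D3(BJ)/def2-SVP, 10.5 eV.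

What do these molecules make? The drawn reaction is `C[C:3]#[CH:2].N#CCO[BH:9]OCC#N>>C/[CH:3]=[CH:2]/[B:9](OCC#N)OCC#N`. The step drawn here, read from left to right, is a hydroboration of an alkyne by a free monomeric borane, boron and hydrogen adding to one side over four centres.

Which bonds have to change? Two bonds form, C2-B9 and C3-H9, and one breaks, B9-H9. C2-C3 drops to a double bond. The drawing also settles where each atom goes: boron ends up on C2, the terminal carbon with its own hydrogen, and H9 ends up on C3, which bears the methyl group. Boron keeps its two oxygens, each leading through a methylene to a cyano group.

How far has each bond moved at the saddle point? Charges are IAO charges and bond orders are Wiberg bond orders in the IAO basis, at B3LYP-D3(BJ)/def2-SVP. The optimised structure has lengths of 1.71 Å for C2-B9 and 1.73 Å for C3-H9 and 1.26 Å for B9-H9 at the transition state. The new bonds end at a C2-B9 distance of 1.55 Å at the product end of the path and a C3-H9 distance of 1.10 Å, and the breaking bond starts from a B9-H9 distance of 1.20 Å at the reactant end of the path. The bond order of C2-B9 at the transition state, 0.63, is larger than that of C3-H9, 0.17. C2-B9 has covered 60% of the way to its product bond order at the transition state. Likewise, C3-H9 has covered 18% of the way to its product bond order. For the breaking bond, B9-H9 has covered 25% of the way to its product bond order. Along the path C3-H9 lags behind C2-B9, and along the path C2-B9 changes before B9-H9.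

Where between the two ends does this structure lie? The three forming and breaking bonds have made 34% of their change in bond order on average at the transition state. This is an early transition state, and the path runs in one stage.

Does charge travel between the molecules on the way there? Partner A has given up 0.30 e of charge at the transition state, and partner B has taken up 0.30 e of charge at the transition state.

What does it cost to bend each partner into shape? The electronic distortion energy of partner B at B3LYP-D3(BJ)/def2-SVP in the gas phase, 40.7 kcal/mol, is larger than that of partner A, 10.3 kcal/mol. Against this cost stands an electronic interaction energy of -31.6 kcal/mol between the two distorted partners at the transition state at B3LYP-D3(BJ)/def2-SVP in the gas phase.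

How high is the barrier? The calculation arrives at a 34.1 kcal/mol barrier at ωB97M-V/def2-TZVP//B3LYP-D3(BJ)/def2-SVP in the gas phase, in free energy (harmonic, 1 atm), above the separated molecules.

Where does the step end? The path closes with a reaction energy of -33.9 kcal/mol at ωB97M-V/def2-TZVP//B3LYP-D3(BJ)/def2-SVP in the gas phase, in free energy (harmonic, 1 atm), between the separate, relaxed molecules of the two sides.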